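In `C[C:8](=O)[C:3]1(C2OCCO2)[CH:2]=[CH:7][CH:6]=[CH:1]1>>C[C:8](=O)[C@H:2]1[C:3](C2OCCO2)=[CH:1][CH:6]=[CH:7]1`, the bond C8-C2 has to form and the bond C8-C3 has to break. The reactant carries two substituents on the ring carbon C3: the acetyl group, attached through C8, and a five-membered ring with two oxygen atoms. In the product, that second ring stays on C3, while C2 carries the acetyl group and a hydrogen. Around the carbon ring, as drawn, C3-C1 rises to a double bond and C7-C6 rises to a double bond; C2-C7 drops to a single bond and C6-C1 drops to a single bond. As drawn, from left to right, this step is a [1,5]-sigmatropic shift of an acyl group around a cyclopentadiene ring.

How high is the saddle point between these two structures? Does a single number describe it, or does the figure depend on the kind of energy and on where the count starts? The setting, unless another is named: electronic energy, ωB97M-V/def2-TZVP//B3LYP-D3(BJ)/def2-SVP, the gas phase, with a barrier measured from the reactant at its lowest located minimum. For the bare electronic energy, the calculation arrives at a barrier of 22.1 kcal/mol above the reactant at its lowest located minimum, in electronic energy at ωB97M-V/def2-TZVP//B3LYP-D3(BJ)/def2-SVP in the gas phase.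

The kinds of energy can now be taken in turn. With zero-point energy included, the step has a barrier of 21.5 kcal/mol above the reactant at its lowest located minimum, in electronic energy with zero-point energy at ωB97M-V/def2-TZVP//B3LYP-D3(BJ)/def2-SVP in the gas phase. Going from electronic energy to electronic energy with zero-point energy at B3LYP-D3(BJ)/def2-SVP in the gas phase moves the barrier, counted from the reactant at its lowest located minimum, by 0.6 kcal/mol: the two values count as about the same.

The enthalpy of activation is the enthalpy difference between the transition state and the reactant. For this quantity, the step has a barrier of 21.2 kcal/mol above the reactant at its lowest located minimum, in enthalpy at ωB97M-V/def2-TZVP//B3LYP-D3(BJ)/def2-SVP in the gas phase. Going from electronic energy to enthalpy at B3LYP-D3(BJ)/def2-SVP in the gas phase moves the barrier, counted from the reactant at its lowest located minimum, by 0.9 kcal/mol: the two values count as about the same.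

The free energy comes next, with a barrier of 22.1 kcal/mol above the reactant at its lowest located minimum, in free energy (harmonic, 1 atm) at ωB97M-V/def2-TZVP//B3LYP-D3(BJ)/def2-SVP in the gas phase. With the low modes treated after Grimme, the step has a barrier of 21.9 kcal/mol above the reactant at its lowest located minimum, in free energy (low modes after Grimme, 1 atm) at ωB97M-V/def2-TZVP//B3LYP-D3(BJ)/def2-SVP in the gas phase. The standard state is the remaining variable. Moving to the new standard state gives a barrier of 22.1 kcal/mol above the reactant at its lowest located minimum, in free energy (harmonic, 1 M) at ωB97M-V/def2-TZVP//B3LYP-D3(BJ)/def2-SVP in the gas phase. The treatment of the low modes after Grimme then gives a barrier of 21.9 kcal/mol above the reactant at its lowest located minimum, in free energy (low modes after Grimme, 1 M) at ωB97M-V/def2-TZVP//B3LYP-D3(BJ)/def2-SVP in the gas phase.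

From where is the barrier counted? A single molecule reacts here, so the drawn reaction has no pair of partners to separate. The minimum at the reactant end of the path offers a starting point of its own, and from there the calculation places a barrier of 22.1 kcal/mol above the minimum at the reactant end of the path, in electronic energy at ωB97M-V/def2-TZVP//B3LYP-D3(BJ)/def2-SVP in the gas phase.

Where does the step lead? The step shows a reaction energy of -1.1 kcal/mol between the minima at the two ends of the path, in electronic energy at B3LYP-D3(BJ)/def2-SVP in the gas phase. The calculation gives a reaction energy of -1.0 kcal/mol between the minima at the two ends of the path, in electronic energy at ωB97M-V/def2-TZVP//B3LYP-D3(BJ)/def2-SVP in the gas phase.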